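In `COC(=O)[C:9](/[CH:4]=[N:3]/Cc1ccccc1)=[N+:1]=[N-:5]>>COC(=O)[c:9]1[cH:4][n:3](Cc2ccccc2)[n:5][n:1]1` the one bond that has to be made is N3-N5, and no bond has to be broken. As drawn, from left to right, this step is a ring closure of an alpha-diazoimine to a 1,2,3-triazole. The reactant `COC(=O)[C:9](/[CH:4]=[N:3]/Cc1ccccc1)=[N+:1]=[N-:5]` holds the five labelled atoms in an open chain, in the sequence N3, C4, C9, N1, N5. C9 stands in the middle of that chain and bears a methyl ester group, attached through its carbonyl carbon. N1 and N5 make up the diazo unit, with a formal positive charge on N1 and a formal negative charge on the terminal atom N5. C4 carries one hydrogen and is drawn double-bonded to N3, the imine nitrogen. N3 carries a benzyl group, a methylene carbon joined to a phenyl ring. Closing N3-N5 joins the two ends of the chain. In the same step C4-C9 rises to a double bond, and N3-C4 and C9-N1 each drop to a single bond. The product `COC(=O)[c:9]1[cH:4][n:3](Cc2ccccc2)[n:5][n:1]1` is a neutral ring of five atoms, two carbons and three nitrogens in a row, and neither formal charge of the reactant remains in it. N3 is bonded to three atoms there: C4, N5 and the methylene carbon of the benzyl group. N1 and N5 carry no substituent. One level serves throughout, B3LYP-D3(BJ)/def2-SVP, and the energies are electronic; no structure was relaxed in a solvent model: each such model acts on the gas-phase geometries as they are; barriers are heights above the reactant at its lowest located minimum. This step's barrier is 7.1 kcal/mol in a conductor-like polarizable continuum model of acetonitrile and 6.9 kcal/mol in the SMD (solvation model based on density) continuum model of acetonitrile, and the shift is -0.2 kcal/mol. In the class as counted, 92 steps, the median shift of the barrier is -0.6 kcal/mol; eight of ten lie between -0.7 kcal/mol and -0.4 kcal/mol; this step is one of the counted; it lies above that span. If a further step of this class is in question, the barrier in the SMD model of acetonitrile is estimated as the one in the conductor-like model of acetonitrile less 0.6 kcal/mol; that estimate has a margin of 0.2 kcal/mol (so far does the span reach from its median); what the margin covers is the shift's spread among the counted steps, not a model's error. This step's barrier by the rule is 7.1 kcal/mol less 0.6 kcal/mol, which is 6.5 kcal/mol, beside 6.9 kcal/mol computed in the SMD model of acetonitrile; the two lie 0.4 kcal/mol apart, outside the margin; the barrier in the conductor-like model of acetonitrile, left as it is, lies 0.2 kcal/mol from the value computed in the SMD model of acetonitrile: nearer than the rule's estimate.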